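`O=c1o[cH:7][cH:8][cH:3][c:2]1F.FC(F)(F)c1ccc([C:6]#[CH:9])cc1>>O=C1O[C@@H:7]2[CH:8]=[CH:3][C@@:2]1(F)[C:6](c1ccc(C(F)(F)F)cc1)=[CH:9]2`

`O=c1o[cH:7][cH:8][cH:3][c:2]1F.C[Si](C)(C)[C:6]#[CH:9]>>C[Si](C)(C)[C:6]1=[CH:9][C@H:7]2OC(=O)[C@:2]1(F)[CH:3]=[CH:8]2`

The two reactions drawn here belong to one class: read from left to right, each is a Diels-Alder reaction of a 2-pyrone with an alkyne.

What stays the same in both: the diene is a fluorinated pyrone, a six-membered ring that holds a lactone. Its carbonyl carbon is bonded to the ring oxygen and to C2, and C2 carries the fluorine. From C2 the ring runs through C3, C8 and C7 back to the ring oxygen, with C2-C3 and C8-C7 drawn as double bonds. The partner is a terminal alkyne: C6 triple-bonded to C9, with a hydrogen on C9.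

Two new bonds form in each reaction, C2-C6 and C7-C9. No bond breaks as drawn. C2-C3 and C8-C7 each drop to a single bond, C3-C8 rises to a double bond, and C6-C9 goes from triple to double.

The one change is the group on C6, an atom that gains a bond. In the 4-(trifluoromethyl)phenyl member, C6 carries a benzene ring with a trifluoromethyl group para to the point of attachment. In the trimethylsilyl member, C6 carries a silicon atom with three methyl groups.

Each product is a bicyclic lactone with C2 and C7 as bridgeheads. C2 keeps its fluorine and C7 its hydrogen. Three two-atom bridges join them: C3-C8, C6-C9 with the group on C6, and the intact ester unit.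

The kind of energy and the medium stay the same throughout: electronic energy, in the gas phase; the zero of both barriers is the separated molecules; one set of geometries, from B3LYP-D3(BJ)/def2-SVP, serves both levels; two barriers that lie 1.0 kcal/mol or less apart count as too close to call.

At B3LYP-D3(BJ)/def2-SVP, the 4-(trifluoromethyl)phenyl member has a barrier of 14.1 kcal/mol and the trimethylsilyl member one of 12.7 kcal/mol: the trimethylsilyl member has the lower one, by 1.4 kcal/mol.

The 4-(trifluoromethyl)phenyl member comes to a barrier of 20.7 kcal/mol at ωB97M-V/def2-TZVP, the trimethylsilyl member to one of 19.3 kcal/mol; the trimethylsilyl member's is the lower by 1.4 kcal/mol.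

With the change of level the 4-(trifluoromethyl)phenyl member's barrier moves by +6.6 kcal/mol and the trimethylsilyl member's by +6.6 kcal/mol; the gap, the trimethylsilyl member's barrier less the 4-(trifluoromethyl)phenyl member's, stays at -1.4 kcal/mol: no move, to the tenth.

Across 533 counted pairs of 315 reactions in this class, by size, the median move is 4.6 kcal/mol for a barrier and 0.6 kcal/mol for a gap, and eight gaps of ten move by 1.4 kcal/mol or less; where the gap is called at B3LYP-D3(BJ)/def2-SVP, in 344 pairs, the order holds at ωB97M-V/def2-TZVP in 251, turns in 14 and is too close to call in 79; this pair is among those counted.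

As for a further pair of this class, the gap at ωB97M-V/def2-TZVP is estimated as the gap at B3LYP-D3(BJ)/def2-SVP, plus or minus 1.4 kcal/mol in eight cases of ten; a single barrier is another matter: its median move, 4.6 kcal/mol, is at least twice the gap's, 0.6 kcal/mol; these numbers leave aside how near either level comes to the truth.

This pair's gap moves by 0.0 kcal/mol, within the 1.4 kcal/mol that eight of ten keep; and the order stands: the lower barrier is the trimethylsilyl member's at B3LYP-D3(BJ)/def2-SVP and at ωB97M-V/def2-TZVP.

How often such an estimate holds was counted on some computed cases of the class; for further cases it may hold less often.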